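At the reactant end of the path stand two partners, the nitrile ylide `CC#[N+][C-](C)C` and the ketone `O=C1CCCC1`, and the step is drawn as `C[C:8]#[N+:7][C-:3](C)C.C1CC[C:5](=[O:2])C1>>C[C:8]1=[N:7][C:3](C)(C)[O:2][C:5]12CCCC2`.

In the ylide, C8 carries a methyl group and is triple-bonded to N7, which bears a positive formal charge. N7 is joined to C3, which bears a negative formal charge and two methyl groups. The ketone's ring has five members. One of them is C5, the carbonyl carbon, double-bonded to O2.

The step drawn here, read from left to right, is a 1,3-dipolar cycloaddition of a nitrile ylide to a carbonyl group.

On the right of the arrow, C8 is bound to C5 and C3 is bound to O2. Two bonds form, C8-C5 and C3-O2, while C5-O2 drops to a single bond and C8-N7 drops to a double bond. The atoms C8, N7, C3, O2 and C5 now make up a new ring. The ketone's old ring stays attached at C5, so this atom belongs to both rings of the product. The methyl groups stay on the carbons that carried them on the left.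

Two conventions serve the rest of the way. The setting, unless another is named: electronic energy, B3LYP-D3(BJ)/def2-SVP, the gas phase, with a barrier measured from the complex of the two partners. The charges are IAO charges and the bond orders are of Wiberg's kind, in the IAO basis.

The atoms to watch are C8 and C5 on one side, C3 and O2 on the other. 2% of the way along the stretch of the path in which the bonds change, the electronic energy at B3LYP-D3(BJ)/def2-SVP in the gas phase lies 3.1 kcal/mol above the complex of the two partners; C8-C5 measures 2.69 Å (bond order 0.08), C3-O2 measures 2.71 Å (0.02).

Where does the transition state lie? The transition state lies at 43% of the stretch of the path in which the bonds change.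

How high is it? The climb comes out as a 6.7 kcal/mol barrier at B3LYP-D3(BJ)/def2-SVP in the gas phase, in electronic energy, above the complex of the two partners. Beside it stands a 7.1 kcal/mol barrier at ωB97M-V/def2-TZVP//B3LYP-D3(BJ)/def2-SVP in the gas phase, in electronic energy, above the complex of the two partners.

How far have the bond changes come at that point? Judged by how far the bond changes have come at the transition state, 24% on average (under 40% early, over 60% late), the transition state is early; the per cent of the stretch says where it lies on the way, which is another measure.

Do C8-C5 and C3-O2 change together or one after the other? Along the path C8-C5 changes before C3-O2. C8-C5 is half changed at 54% of the stretch of the path in which the bonds change, and C3-O2 is half changed at 72% of that stretch. Along the path the bonds change in one stage.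

Which of the two new bonds has come further at the transition state? At the transition state, C3-O2 is less advanced than C8-C5.

Now back to the same two pairs of atoms, C8 with C5 and C3 with O2, at the close of the stretch. 98% of the way along the stretch of the path in which the bonds change, the electronic energy at B3LYP-D3(BJ)/def2-SVP in the gas phase lies 33.3 kcal/mol below the complex of the two partners; C8-C5 measures 1.57 Å (bond order 0.94), C3-O2 measures 1.62 Å (0.80). The path goes on beyond the point at 98% of that stretch: the energy there is still 11.8 kcal/mol above the minimum at the product end of the path. The whole path gives a -45.1 kcal/mol reaction energy at B3LYP-D3(BJ)/def2-SVP in the gas phase, in electronic energy, between the minima at the two ends of the path. For steps of this kind the more reliable ωB97M-V/def2-TZVP puts the reaction energy about 7 kcal/mol lower than B3LYP-D3(BJ)/def2-SVP does, which would make it about -52 kcal/mol for this step.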